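`C[C@@H](c1ccc(Cl)cc1)[CH:3]=[O+:5][BH-:1](C)C`

H1-C3 has to form and B1-H1 has to break in `C[C@@H](c1ccc(Cl)cc1)[CH:3]=[O+:5][BH-:1](C)C>>C[C@@H](c1ccc(Cl)cc1)[CH2:3][O:5][B:1](C)C`. The step drawn here, read from left to right, is a hydride shift from boron to carbon in the Lewis adduct of a borane and a carbonyl compound.

On the left, B1 carries two methyl groups and H1 and is bonded to O5. H1 is the only hydrogen on B1. The formal charges stand as a negative charge on B1 and a positive charge on O5. O5 is double-bonded to C3, which carries one hydrogen of its own and is joined to a stereocentre. That stereocentre bears a methyl group, a hydrogen and a benzene ring with chlorine para to the point of attachment. On the right, B1 has its two methyl groups and O5 but no longer H1, and neither B1 nor O5 bears a formal charge. C3 carries the former H1 beside its own hydrogen, and C3-O5 drops to a single bond. The atoms run in a chain from B1 through O5 to C3, so H1 moves from one end of that chain to the other. The stereocentre and its groups are drawn alike on both sides.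

In what follows, energies are given in electronic energy at B3LYP-D3(BJ)/def2-SVP in the gas phase, unless something else is named, and a barrier is counted from the minimum at the reactant end of the path. For the bonds, the bond orders are of Wiberg's kind, in the IAO basis and the charges are IAO charges.

How high is the barrier that H1 has to cross on its way from B1 to C3? The calculation gives a 10.6 kcal/mol barrier in electronic energy above the minimum at the reactant end of the path at B3LYP-D3(BJ)/def2-SVP in the gas phase. Beside it stands a 10.1 kcal/mol barrier in electronic energy above the minimum at the reactant end of the path at ωB97M-V/def2-TZVP//B3LYP-D3(BJ)/def2-SVP in the gas phase.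

Where along the stretch in which H1-C3 and B1-H1 change does the transition state lie? The transition state lies at 20% of the stretch of the path in which the bonds change.

What are the distances from H1 to B1 and to C3 at that place? In the calculation, at 20% of the stretch of the path in which the bonds change the electronic energy at B3LYP-D3(BJ)/def2-SVP in the gas phase is 10.6 kcal/mol above the minimum at the reactant end of the path, with H1-C3 at 1.93 Å (bond order 0.10), B1-H1 at 1.26 Å (0.80).

What kind of transition state is this? Judged by how far the bond changes have come, the transition state is early. The path has a single stage.

And how do H1-C3 and B1-H1 stand toward the close of the stretch in which they change? Around H1, at 95% of the stretch of the path in which the bonds change the electronic energy at B3LYP-D3(BJ)/def2-SVP in the gas phase is 23.7 kcal/mol below the minimum at the reactant end of the path, with H1-C3 at 1.12 Å (bond order 0.86), B1-H1 at 1.92 Å (0.05). At 95% of that stretch the path is not yet at its end: the energy there lies 25.0 kcal/mol above the minimum at the product end of the path. The step has a reaction energy of -48.7 kcal/mol in electronic energy between the minima at the two ends of the path at B3LYP-D3(BJ)/def2-SVP in the gas phase.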